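`[Rh+2:4]<-1<-2<-3<-4(<-[cH]5[cH]4[cH]1[cH-]2[cH]35)([O:3]C(C)=[O:1])<-[n:6]1c(-c2cc3c4c([cH:5]2)[nH]nc4Nc2c(cccc2)O3)ccnc1N(C)C`

Both sides of the step keep the cyclopentadienyl ring on Rh4, keep N6 of the pyrimidine on Rh4, and keep O3 on Rh4, with the dimethylamino group still beside N6 on the pyrimidine ring. Here is the whole thing, start to end: `[Rh+2:4]<-1<-2<-3<-4(<-[cH]5[cH]4[cH]1[cH-]2[cH]35)([O:3]C(C)=[O:1])<-[n:6]1c(-c2cc3c4c([cH:5]2)[nH]nc4Nc2c(cccc2)O3)ccnc1N(C)C>>[Rh+2:4]<-1<-2<-3<-4<-5(<-[O:3]=C(C)[OH:1])(<-[cH]6[cH]5[cH]2[cH-]4[cH]36)[c:5]2c3[nH]nc4c3c(cc2-c2ccnc([n:6]12)N(C)C)Oc1c(N4)cccc1`. The drawing shows a metalation of an aromatic carbon by rhodium, with the proton passed to a bound carboxylate. By the drawing, Rh4-C5 and H5-O1 form, and C5-H5 breaks. Energies and coordinates rest on OrbMol v2, which is a neural network potential. Now for what sits on the metal. The ligands on Rh4 at the start include cyclopentadienyl and acetate. Acetate holds on through O3, and O1 is its free oxygen. At the start C5 touches Rh4, though no bond is drawn. On the arene, C5 has the fused pyrazole ring beside it. Opening the carboxylate chelate comes before this step and is not in the barrier. Note to self: the complex is a singly charged cation, taken without a counterion.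

A forecaster was given the drawing, the kind of step and a note on the starting form, and no number. The forecaster saw a cationic rhodium centre under a small, unsubstituted cyclopentadienyl ring, fairly electrophilic and not crowded, with N6 anchoring the arene and a comfortable five-membered metallacycle waiting to close. The free acetate oxygen already reached H5, much of the usual cost of getting ready seemed paid, and the barrier looked modest, helped by the electron-rich fused arene and kept from being tiny by mild strain from the pyrazole ring. For the end, the forecaster weighed a strong metal-aryl bond and acetic acid still held through O3 against the lost metal-acetate bond and the broken C5-H5 bond, and settled on a result close to thermoneutral and slightly downhill. The saddle point was pictured as fairly late for the metal-carbon contact, with C5-H5 clearly stretched and the hydrogen roughly shared between C5 and O1.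

Geometry first. Before the step Rh4-C5 is 2.31 Å, at the transition state 2.11 Å, after the step 2.01 Å. The guess of 2.14 Å for Rh4-C5 at the saddle point lay 0.03 Å too long. C5-H5 runs from 1.08 Å before the step to 1.28 Å in the transition state. The guess for C5-H5 at the saddle, 1.36 Å, turned out 0.08 Å too long. H5-O1 is 1.33 Å in the transition state and 0.98 Å after the step. The angle C5-H5-O1 measures 176° in the transition structure. Rh4-O3 moves from 2.06 Å before the step to 2.10 Å in the transition state and to 2.16 Å after the step. The angle N6-Rh4-C5 is 78° at the saddle and 79° after the step. The angle O3-Rh4-C5 measures 90° at the transition state.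

Then the energies. OrbMol v2 imitates ωB97M-V/def2-TZVPD; a small network taught at this level on like steps corrected the electronic energies. Zero-point energy is left out of the electronic energies, and a hydrogen moves in this step. The zero is the first minimum, in gas-phase electronic energy. The path runs through a saddle point 6.9 kcal/mol above the start. A single starting conformer lies behind the barrier. The guess for the barrier, 10.0 kcal/mol, was 3.1 kcal/mol too high. Counted from the start, the final form is 9.7 kcal/mol lower. The final form then faces a return barrier of 16.6 kcal/mol. For end minus start the guess was -3.0 kcal/mol, 6.7 kcal/mol too high.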